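Student: Which bonds change when this small nitrile imine reacts with this alkene, and what stands on each reacting atom?

Tutor: Let us begin with the groups on the reacting atoms, reading them from the structures as drawn: `[CH:4]#[N+:2][NH-:9].CO/[CH:5]=[CH:3]/[N+](=O)[O-]>>CO[C@H:5]1[CH:4]=[N:2][NH:9][C@@H:3]1[N+](=O)[O-]`.

As drawn, from left to right, this step is a 1,3-dipolar cycloaddition of a nitrile imine to an alkene.

Take the nitrile imine. It is a chain of three heavy atoms, C4, N2 and N9. C4 is the carbon end of the chain: it carries one hydrogen and a triple bond to N2. N2, in the middle, carries no hydrogen and bears the formal plus charge. N9 is the nitrogen end, with one hydrogen and the formal minus charge.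

Now the alkene. Its double bond joins C5 and C3, and each of these two carbons carries one hydrogen. C5 also carries a methoxy group, attached through its oxygen. C3 also carries a nitro group, attached through its nitrogen. As drawn, these two groups stand on opposite sides of the double bond.

Next, pair the ends of the chain with the two alkene carbons. The carbon end bonds to the carbon with the methoxy group: C4-C5 forms. The nitrogen end bonds to the carbon with the nitro group: N9-C3 forms. Those are the two new bonds. In the same step, C4-N2 drops to a double bond and C5-C3 drops to a single bond.

The new ring has five atoms: C5, C4, N2, N9 and C3. The formal charges on N2 and N9 are gone, and C5 and C3 are now stereocentres.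

Both barriers count from the separated molecules, at B3LYP-D3(BJ)/def2-SVP in the gas phase, with geometries and harmonic frequencies of that level; in this class two molecules meet at the saddle point.

Zero-point energy is what a molecule's vibrations keep at absolute zero; a barrier takes in its change from starting point to saddle point.

In electronic energy 4.9 kcal/mol, with zero-point energy 6.2 kcal/mol: this reaction's correction comes to +1.3 kcal/mol.

176 reactions counted for the class: a median correction of +1.4 kcal/mol, four in five between +0.8 kcal/mol and +1.6 kcal/mol.

Adding 1.4 kcal/mol to the electronic barrier of each of these reactions gave the one with zero-point energy to within 0.6 kcal/mol in at least four cases in five: the margin to keep.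

Here: 4.9 kcal/mol plus 1.4 kcal/mol makes 6.3 kcal/mol, against 6.2 kcal/mol computed: 0.1 kcal/mol apart, inside the margin.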